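`CC(=O)c1ccc(/[CH:7]=[CH:2]\[CH2:1][O:9][C:8]#[N:5])cc1`

An aryl ring with an acetyl group para to the chain sits on C7. C7 is doubly bonded to C2, C2 is joined to the methylene carbon C1, and C1 bears O9. O9 in turn carries the cyano group, with C8 triply bonded to N5. The step as drawn is `CC(=O)c1ccc(/[CH:7]=[CH:2]\[CH2:1][O:9][C:8]#[N:5])cc1>>CC(=O)c1ccc([C@H:7]([CH:2]=[CH2:1])[N:5]=[C:8]=[O:9])cc1`. N5-C7 forms and O9-C1 breaks, while C2-C7 drops to a single bond, N5-C8 drops to a double bond, and C1-C2 and C8-O9 rise to double bonds. O9, C1, C2, C7, N5 and C8 are the six atoms of the ring that the reacting atoms form at the transition state.

As drawn, from left to right, this step is a [3,3]-sigmatropic rearrangement of an allylic cyanate or thiocyanate to an isocyanate or isothiocyanate.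

From these structures one would expect a strongly downhill step. The forecaster reasoned that the isocyanate arrangement would be far more stable than the cyanate one, and that a weak allylic carbon-oxygen bond would be traded for a strong carbon-nitrogen one. A step of that kind should have an early transition state. The forecaster argued that the cyanate oxygen would be a good leaving group, so O9-C1 should loosen ahead of the closing of N5-C7. The forecaster pictured one concerted passage through a single transition state with no intermediate. It reasoned that losing the conjugation of the double bond with the ring would cost a little and would keep the barrier from being very low.

For what comes next, energies are given in electronic energy at B3LYP-D3(BJ)/def2-SVP in the gas phase, unless something else is named, and a barrier is counted from the minimum at the reactant end of the path. In the same way, by bond order is meant the Wiberg bond order in the IAO basis.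

The bonds to look at are N5-C7 and O9-C1: at 25% of the stretch of the path in which the bonds change the electronic energy at B3LYP-D3(BJ)/def2-SVP in the gas phase is 13.5 kcal/mol above the minimum at the reactant end of the path, with N5-C7 at 2.59 Å (bond order 0.11), O9-C1 at 1.98 Å (0.39).

Where on the stretch does the saddle point lie? The transition state comes at 29% of the stretch of the path in which the bonds change. The blind forecast that the transition state would be early holds: judged by how far the bond changes have come at the transition state, 38% on average (under 40% early, over 60% late), the transition state is early; the per cent of the stretch says where it lies on the way, which is another measure.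

Do N5-C7 and O9-C1 change together or one after the other? The blind forecast that O9-C1 would change before N5-C7 along the path holds: along the path O9-C1 changes before N5-C7. O9-C1 reaches half of its change at 23% of the stretch of the path in which the bonds change, and N5-C7 reaches half of its change at 64% of that stretch.

Now the course of the path as a whole: the blind forecast that the path would run in one stage holds: the path runs in one stage.

How high is the climb? With the triple-zeta basis on the same geometry, the calculation gives a barrier in electronic energy above the minimum at the reactant end of the path at ωB97M-V/def2-TZVP//B3LYP-D3(BJ)/def2-SVP in the gas phase that comes to 19.1 kcal/mol. Beside it stands a barrier in electronic energy above the minimum at the reactant end of the path at B3LYP-D3(BJ)/def2-SVP in the gas phase that comes to 13.6 kcal/mol. The blind forecast of 24.0 kcal/mol for the barrier in electronic energy above the minimum at the reactant end of the path at B3LYP-D3(BJ)/def2-SVP in the gas phase was 10.4 kcal/mol too high.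

Then look again at N5-C7 and O9-C1: at 99% of the stretch of the path in which the bonds change the electronic energy at B3LYP-D3(BJ)/def2-SVP in the gas phase is 15.7 kcal/mol below the minimum at the reactant end of the path, with N5-C7 at 1.52 Å (bond order 0.88), O9-C1 at 2.86 Å (0.01). The point at 99% of that stretch is not the path's end: its energy stands 12.9 kcal/mol above the minimum at the product end of the path. The step carries a reaction energy of -28.6 kcal/mol in electronic energy between the minima at the two ends of the path at B3LYP-D3(BJ)/def2-SVP in the gas phase.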